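`O=C(CC)N1CCC[N:8]([C@H](C(Nc2c(cccc2)C(C)=O)=O)C)CC1.c1(F)ccc(cc1)[CH2:9][Br:3]`

How high is the barrier when the ring nitrogen N8 of the substrate meets the methylene carbon C9 of the fluorobenzyl bromide in `O=C(CC)N1CCC[N:8]([C@H](C(Nc2c(cccc2)C(C)=O)=O)C)CC1.c1(F)ccc(cc1)[CH2:9][Br:3]>>CCC(=O)N1CCC[N@+:8]([C@@H](C)C(=O)Nc2ccccc2C(C)=O)([CH2:9]c2ccc(F)cc2)CC1.[Br-:3]`?

Begin with what the drawing offers. The substrate is built on a ring of seven atoms, two of them nitrogen. One ring nitrogen carries a propanoyl group as an amide. The other, N8, carries two ring carbons and a side chain: a stereocentre bearing a methyl group and an amide carbonyl, whose nitrogen stands on a benzene ring with an acetyl group on the neighbouring ring carbon. In the fluorobenzyl bromide, C9 is bonded to Br3 and to a benzene ring with fluorine in the para position.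

In kind, the step is a substitution of halide by a tertiary amine. N8-C9 forms and C9-Br3 breaks. In the product N8 bears four carbons and a formal positive charge, and a bromide ion stands beside it.

In the reactant the calculation yields C9-Br3 at 1.97 Å at the reactant end of the path; in the product it has N8-C9 of length 1.53 Å at the product end. What lengths stand at the saddle point between these two pictures? The optimised structure there has 2.01 Å for N8-C9 and 2.62 Å for C9-Br3 in the transition state, with an angle N8-C9-Br3 of 152° at the saddle.

How much bonding do those distances carry? For that question, charges and Wiberg bond orders are those of GFN2-xTB. The two bonds appear as N8-C9 with a bond order of 0.36 at the saddle point and C9-Br3 with a bond order of 0.44.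

Which partner supplies electrons? The substrate has given up charge at the saddle point, and the fluorobenzyl bromide has taken up charge at the saddle point.

That leaves the energy. Here, gas-phase electronic energy is meant, measured from the two partners' complex, except where stated. Geometries and energies come from a neural network potential named OrbMol v2. The calculation gives the step a barrier of 35.1 kcal/mol. A single initial conformer underlies the barrier. The potential aims to copy ωB97M-V with def2-TZVPD.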